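Which bonds change in `O[CH:8]=[CH2:7].C=[CH:9][C:2](=O)CN>>C=[CH:9][CH:8](O)[CH2:7][C:2](=O)CN`, and what do two kinds of calculation give for the barrier of this step? Two bonds have to be made and one broken: C8-C9 forms, C7-C2 forms, C2-C9 breaks, and in the same step C8-C7 drops to a single bond. By its class are meant the steps of two public data sets, computed anew, that share its pattern of bonds formed, broken and changed in order between the same elements. One partner, `O[CH:8]=[CH2:7]`, is vinyl alcohol: C8 carries a hydroxyl group and one hydrogen, C7 is a terminal methylene, and a double bond joins the two. The other partner, `C=[CH:9][C:2](=O)CN`, is a ketone: C2 carries the ketone oxygen, an aminomethyl group and a vinyl group, and C9 is the inner carbon of that vinyl group. C9 carries one hydrogen and a double bond to a terminal methylene that bears no label. The amino nitrogen stands on the methylene next to C2 and has no bond on the list of changes. Neither partner has a charge. C2-C9 is the single bond between the ketone carbon and the vinyl group. Each of its two atoms takes a new partner: C9 is joined to C8, and C2 is joined to C7. No hydrogen changes place. At the saddle point the reacting atoms C7, C8, C9 and C2 form a ring of four atoms. The product, `C=[CH:9][CH:8](O)[CH2:7][C:2](=O)CN`, is one open chain of six carbons, with the nitrogen at one end and the terminal methylene at the other: C8 now bears the hydroxyl group, one hydrogen, the vinyl carbon C9 and C7, and C7 is a methylene linking C8 to the ketone carbon C2, which keeps its oxygen and its aminomethyl group. On geometries from B3LYP-D3(BJ)/def2-SVP throughout: electronic energies in the gas phase, with barriers from the separated molecules. From M06-2X/def2-TZVP to ωB97M-V/def2-TZVP this step's barrier goes from 59.7 kcal/mol to 60.1 kcal/mol: by +0.4 kcal/mol. Eight of ten of the 189 steps of its class computed alike show a move between -1.0 kcal/mol and +1.5 kcal/mol, with a median of +0.1 kcal/mol: this step lies inside that span. The class's median move, +0.1 kcal/mol, is small: what counts on a next step of this class computed alike is the allowance: the barrier at M06-2X/def2-TZVP with the median added came within 1.4 kcal/mol of the barrier at ωB97M-V/def2-TZVP in eight of ten or more of these steps. On this step itself 59.7 kcal/mol with the median added gives 59.8 kcal/mol, 0.3 kcal/mol from the 60.1 kcal/mol at ωB97M-V/def2-TZVP: within that allowance; with nothing added the two barriers lie 0.4 kcal/mol apart; this step is one of the 189 steps counted.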